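How far along its path does the saddle point of this ring closure lie, and does this step go with the others of its class?

Let us start with the bonds that have to change, reading them off the reaction as drawn, `C/[CH:9]=[CH:7]/C(=[OH+])[C:5](F)=[CH2:1]>>C[C@@H:9]1[CH2:1][C+:5](F)C(O)=[CH:7]1`. C1-C9 forms, and that is the one new bond. C1-C5 drops to a single bond. C7-C9 drops to a single bond as well. No bond breaks in this step.

The step drawn here, read from left to right, is a Nazarov cyclisation.

Now let us take the two structures in turn, slowly. The reactant, `[CH2:1]=[C:5](F)C(=[OH+])/[CH:7]=[CH:9]/C`, is an open-chain cation, and we can walk along it from the methylene end. C1 is a terminal carbon with two hydrogens, double-bonded to C5. C5 carries the fluorine atom and no hydrogen. C5 is joined to an unlabelled carbon that holds a doubly bonded oxygen, and this oxygen carries one hydrogen and the formal positive charge. On its other side the oxygen-bearing carbon is joined to C7. C7 has one hydrogen and is double-bonded to C9. C9 has one hydrogen and the methyl group. The chain therefore holds two carbon-carbon double bonds, one on each side of the protonated carbonyl group.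

The product, `C[C@H:9]1[CH:7]=C(O)[C+:5](F)[CH2:1]1`, is a five-membered carbon ring. Going round it, C1 is now a methylene group between C5 and C9. C5 still bears the fluorine atom and now has the formal positive charge. The oxygen-bearing carbon next to it carries a hydroxyl group, and the remaining ring double bond joins this carbon to C7. C7 keeps its one hydrogen. C9 keeps its methyl group and its hydrogen, and it is drawn as a stereocentre.

So much for what sits at the reacting atoms. The two ends of the forming bond C1-C9 differ as drawn: C1 bears two hydrogens, C9 a methyl group and a hydrogen. The fluorine atom stands on C5, right next to C1. The oxygen stands on the unlabelled carbon between C5 and C7.

A bond's progress is the share made of its change in Wiberg bond order from end to end of the path; the energies, electronic, in the gas phase, at B3LYP-D3(BJ)/def2-SVP, count from the minimum at the reactant end of the path. This step's barrier is 16.6 kcal/mol and its reaction energy -6.1 kcal/mol. The saddle point in numbers: C1-C9 2.16 Å (bond order 0.41). The forming bond has come 39% of its way at the saddle point; the 48 steps of its class computed alike show a median of 43%, eight of ten between 32% and 51%: this step lies inside that span. Up to a reaction energy of -4.2 kcal/mol, their median, these steps make up the half with the lower reaction energies, with saddle points at a median of 36%; the other half at 48%: in this class the bonds have come less far at the saddle points of the steps with the lower reaction energies; this step is of the half with the lower reaction energies. Beside two other classes computed alike, from the most downhill on, each with its median reaction energy and the median of how far the bonds have come at its saddle points: 39 steps of the kind a gas-phase shift of a hydrogen from oxygen to silicon within the Lewis adduct of a silylene with a single water or alcohol molecule, the second half of the insertion into the O-H bond: -55.9 kcal/mol, 60%; 153 steps of the kind a hetero-Diels-Alder reaction of a heterodiene with an alkene: -28.7 kcal/mol, 36%; this step's own class, 48 steps: -4.2 kcal/mol, 43%. In this step's class the bonds have come within 11 points of the class's median in eight of ten or more of the steps: so much to allow for on a next step of the class; less far the lower that next step's reaction energy.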